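`C[C:1]#[N+:7][CH2-:2].CCC[C:6](C)=[CH2:3]`

What separates this step's barrier in two kinds of calculation, and what do I allow for on a next step of its class?

Two bonds have to be made, C1-C3 and C2-C6, in the reaction `C[C:1]#[N+:7][CH2-:2].CCC[C:6](C)=[CH2:3]>>CCC[C@@:6]1(C)[CH2:2][N:7]=[C:1](C)[CH2:3]1`, and none has to break. The step drawn here, read from left to right, is a 1,3-dipolar cycloaddition of a nitrile ylide to an alkene. Let us take the partners one at a time. The nitrile ylide is a chain of three heavy atoms, C1, N7 and C2, with one methyl group on C1. C1 and N7 share a triple bond, N7 carries the formal positive charge, and C2 is a methylene end with the formal negative charge. The alkene has its double bond between C3 and C6. C3 is a methylene end with two hydrogens, while C6 bears a methyl group and a propyl group. C3-C6 drops to a single bond. The product has one new ring of five atoms, closed by the two new bonds, with a double bond between C1 and N7 and both formal charges gone. In it C1 bears its methyl group, and C6 is a stereocentre bonded to four carbons.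

Counted from the separated molecules: electronic energies, gas phase, geometries from B3LYP-D3(BJ)/def2-SVP throughout. 13.2 kcal/mol at B3LYP/def2-SVP, 6.8 kcal/mol at B3LYP-D3(BJ)/def2-SVP: this step's barrier moves by -6.4 kcal/mol between the two. In its class the 250 steps computed alike have a median move of -7.2 kcal/mol; the middle eight tenths reach from -8.7 kcal/mol to -6.1 kcal/mol: this step lies inside that span. Take what B3LYP/def2-SVP gives for the barrier of a next step computed alike, add the class's median, and the result estimates the B3LYP-D3(BJ)/def2-SVP barrier within an allowance of 1.5 kcal/mol: it held in eight of ten or more of these steps. With nothing added this step's barriers at B3LYP/def2-SVP and at B3LYP-D3(BJ)/def2-SVP lie 6.4 kcal/mol apart; the class's median added gives a sum of 6.0 kcal/mol, 0.8 kcal/mol away: within the allowance. This step is one of the 250 steps counted.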